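The bonds to be made and broken are read from the reaction as drawn, `CC[C:2]#[N+:4][N-:3][C:1](C)=[CH2:8]>>CC[C:2]1=[N:4][N:3]=[C:1](C)[CH2:8]1`. As drawn, from left to right, this step is a 1,5-electrocyclisation of an N-vinyl nitrile imine. C2-C8 is the one bond that forms, and no bond breaks outright. The reactant is an open-chain molecule, neutral overall, with two formal charges: N4 is positive and N3 negative. Its carbon C2, triply bonded to N4, carries an ethyl group. At the other end of the chain stands the vinyl group, whose inner carbon C1 carries a methyl group and whose outer carbon C8 is a methylene end. The product is a five-membered ring made up of C2, N4, N3, C1 and C8, and it bears no formal charges. In this ring C8 is the one saturated carbon, still with its two hydrogens. C2-N4 drops to a double bond. C1-C8 drops to a single bond. N3-C1 rises to a double bond. Both reaction energies are taken between the reactant and the product, each at its lowest located minimum, the reactant side's energy being taken off the product side's; the class is one in which one molecule becomes another; geometries, harmonic frequencies and energies are all computed at B3LYP-D3(BJ)/def2-SVP in the gas phase; free energies are for ideal gases at 298.15 K, each species at 1 atm. This step's reaction energy: -39.9 kcal/mol in electronic energy, -36.8 kcal/mol in free energy; the correction is +3.1 kcal/mol. This correction is made of +0.5 kcal/mol in zero-point energy and thermal enthalpy and +2.6 kcal/mol in the entropy term. For the 14,077 computed steps of whatever class in which one molecule becomes another, the largest with 26 non-hydrogen atoms, the median of the corrections is 0.0 kcal/mol and four in five fall between -1.7 kcal/mol and +2.8 kcal/mol; for any such step of a class not counted here the electronic reaction energy stands as the estimate; margin 2.8 kcal/mol. Among 133 counted steps of this class the median correction is +3.5 kcal/mol; +2.4 kcal/mol to +4.0 kcal/mol holds four in five; this step's own correction lies inside that range. The class's rule gives a further step's reaction energy in free energy as its electronic reaction energy plus 3.5 kcal/mol, give or take 1.1 kcal/mol (how far that range reaches from its median); such a margin covers the correction alone and says nothing of how accurate either reaction energy is. On this step the coarser rule adds nothing: -39.9 kcal/mol against -36.8 kcal/mol computed, 3.1 kcal/mol apart, outside the coarser rule's margin of 2.8 kcal/mol. The class's rule on this step: -39.9 kcal/mol plus 3.5 kcal/mol gives -36.4 kcal/mol, 0.4 kcal/mol from the computed -36.8 kcal/mol, inside the class's margin of 1.1 kcal/mol; of the two the class's rule lands nearer. This step's electronic reaction energy is better taken from ωB97M-V/def2-TZVP, which on the same geometries gives -50.5 kcal/mol.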